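Notes to self, groups at the reacting atoms first, in `C1CC1[N+:5](=[CH2:7])[O-:3].CN(C)[CH:2]=[CH2:9]>>CN(C)[C@@H:2]1[CH2:7][N:5](C2CC2)[O:3][CH2:9]1`: a cyclopropyl ring hangs on N5 and a dimethylamino group on C2.

The step drawn here, read from left to right, is a 1,3-dipolar cycloaddition of a nitrone to an alkene.

The nitrone is `[CH2:7]=[N+:5]([O-:3])C1CC1`: N5 carries the formal plus charge, O3 the formal minus charge, and N5 is double-bonded to C7, a methylene end. The alkene is `[CH2:9]=[CH:2]N(C)C`: C2 holds one hydrogen and the dimethylamino nitrogen, and C9 is a methylene end. Two bonds form: C7-C2 joins the nitrone's carbon to the alkene carbon with the amino group, and O3-C9 joins the nitrone's oxygen to the methylene end of the alkene. C7-N5 drops to a single bond, and C2-C9 drops to a single bond. In the product `CN(C)[C@H:2]1[CH2:9][O:3][N:5](C2CC2)[CH2:7]1`, N5 and O3 carry no formal charge, and C2 is a stereocentre, drawn as one configuration. At the saddle point the reacting atoms form a ring of five atoms, and the shape is endo, with dimethylamino as the reference group.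

Nothing was optimised in a solvent model: the gas-phase geometries are kept, and the energy in such a model is computed on them as they are; the barriers told here are electronic energies, all at B3LYP-D3(BJ)/def2-SVP; a barrier is counted from the separated molecules. From the gas phase to a conductor-like polarizable continuum model of acetonitrile this step's barrier goes from 17.4 kcal/mol to 20.6 kcal/mol; that makes a shift of +3.2 kcal/mol. Across the 489 steps counted in this class, a median shift of +3.0 kcal/mol is found, and a span of +1.6 kcal/mol to +4.4 kcal/mol for eight of ten; this step belongs to those counted and lies within that span. Where a further step of this class comes in, to get the barrier in the conductor-like model of acetonitrile, add 3.0 kcal/mol to the one in the gas phase, plus or minus 1.4 kcal/mol, the farthest that the span runs from its median; that margin is on the change of medium alone. On the present step 17.4 kcal/mol plus 3.0 kcal/mol comes out at 20.4 kcal/mol; the barrier computed in the conductor-like model of acetonitrile is 20.6 kcal/mol, so that 0.2 kcal/mol lies between the two, inside the margin; without the 3.0 kcal/mol of the rule the gap is 3.2 kcal/mol.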